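`CCO[CH2:6][CH2:3]O`

A ring of four atoms, C6, H6, H3 and C3, carries the bond changes at the saddle point of `CCO[CH2:6][CH2:3]O>>CCO/[CH:6]=[CH:3]\O.[H][H]`. A hydrogen-hydrogen bond forms, two carbon-hydrogen bonds break and a carbon-carbon single bond becomes a double bond: this pattern the step shares with the other members of its class, steps that start from one molecule, all from two public data sets, all recomputed at one level. The sorting looks at the changing bonds and at which of them share an atom, at nothing beyond in the molecule; the members hold up to 9 non-hydrogen atoms. The reactant, `CCO[CH2:6][CH2:3]O`, is an open-chain ether alcohol: an ethyl group sits on the ether oxygen, and from that oxygen a chain of two carbons ends in a hydroxyl group. C6 is the methylene carbon bound to the ether oxygen and to C3, and C3 is the methylene carbon bound to C6 and to the hydroxyl oxygen. Each of these carbons bears two hydrogens, of which one reacts: H6 on C6 and H3 on C3. The two reacting hydrogens stand on neighbouring carbons, and the drawn reactant holds no ring. C6-H6 breaks and C3-H3 breaks; H6-H3 forms, and it is the bond of the dihydrogen molecule `[H][H]`. C6-C3 rises to a double bond. What is new in the other product, `CCO/[CH:6]=[CH:3]\O`, is that double bond: C6 now bears the ethoxy group and one hydrogen, C3 the hydroxyl group and one hydrogen, and the two oxygen substituents stand on the same side of the double bond as drawn. In this class one molecule passes through the saddle point; level, geometries and harmonic frequencies: B3LYP-D3(BJ)/def2-SVP, gas phase; both barriers count from the minimum at the reactant end of the path. Zero-point energy is what a molecule's vibrations keep at absolute zero; a barrier takes in its change from starting point to saddle point. -5.6 kcal/mol: that is the correction of this step, whose barrier is 94.1 kcal/mol in electronic energy and 88.5 kcal/mol with zero-point energy. -6.7 kcal/mol is the median correction over 87 of the class's steps, and -7.6 kcal/mol to -5.9 kcal/mol holds four in five of them; the step told here lies over that range. With 6.7 kcal/mol taken off, the electronic barrier met the barrier with zero-point energy within 0.9 kcal/mol in at least four of five counted steps; the same serves for a further step of the class. 94.1 kcal/mol less 6.7 kcal/mol leaves 87.4 kcal/mol; computed: 88.5 kcal/mol; the gap, 1.1 kcal/mol, lies outside the margin.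

How often such an estimate holds was counted on some computed cases of the class; for further cases it may hold less often.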